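Notes to self, starting at the reactant end of the path, with every bond still as drawn on the left side: `Fc1cccc([N:6]=[N+:2]=[N-:4])c1.O=[N+]([O-])[C:5]1=[CH:1]CCC1>>O=[N+]([O-])[C@@:5]12CCC[C@@H:1]1[N:6](c1cccc(F)c1)[N:2]=[N:4]2`.

As drawn, from left to right, this step is a 1,3-dipolar cycloaddition of an azide to an alkene.

The left partner carries the azide chain on a benzene ring, with fluorine meta to it: N6 is bonded to the ring, N2 in the middle has the formal plus charge, and N4 at the terminus has the formal minus charge. The other partner is a five-membered carbon ring with one double bond and a nitro group on one of the two alkene carbons. That double bond is C1-C5; C5 bears the nitro group and C1 bears a hydrogen.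

Reading across to the right side: two bonds form, N6-C1 and N4-C5, and C1-C5 and N2-N6 each drop to a single bond. The aryl nitrogen ends up on the carbon with the hydrogen, the terminal nitrogen on the carbon with the nitro group. The product has a new five-membered ring of three nitrogens and two carbons, fused to the carbon ring it started from.

Conventions for what comes next: unless something else is named, barriers are counted from the complex of the two partners and given in electronic energy, in the gas phase, at B3LYP-D3(BJ)/def2-SVP. Also, by bond order is meant the Wiberg bond order in the IAO basis, by charge the IAO charge.

Where does the transition state lie? The transition state lies at 43% of the stretch of the path in which the bonds change. At that point the atoms to watch are N6 and C1, then N4 and C5: at 43% of the stretch of the path in which the bonds change, the electronic energy at B3LYP-D3(BJ)/def2-SVP in the gas phase is 17.3 kcal/mol above the complex of the two partners, with N6-C1 at 2.12 Å (bond order 0.34), N4-C5 at 2.19 Å (0.31). The climb comes out as a barrier of 17.3 kcal/mol in electronic energy above the complex of the two partners at B3LYP-D3(BJ)/def2-SVP in the gas phase. Beside it stands a barrier of 21.7 kcal/mol in electronic energy above the complex of the two partners at ωB97M-V/def2-TZVP//B3LYP-D3(BJ)/def2-SVP in the gas phase.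

How far have N6-C1 and N4-C5 come by bond order at the transition state? The two forming bonds have made 33% of their change in bond order at the transition state, on average: by that measure (under 40% early, over 60% late) it is early; where it lies on the way, in per cent of the stretch, is another measure. Which of the two new bonds has come further? At the transition state, N6-C1 and N4-C5 are about equally far along. And over the whole stretch, do they change together or one after the other? Along the path N6-C1 and N4-C5 change together. Where does each one pass its midpoint? N6-C1 is half changed at 54% of the stretch of the path in which the bonds change, and N4-C5 is half changed at 57% of that stretch. The path has a single stage.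

Then look at N6-C1 and N4-C5 once more: at 97% of the stretch of the path in which the bonds change, the electronic energy at B3LYP-D3(BJ)/def2-SVP in the gas phase is 13.9 kcal/mol below the complex of the two partners, with N6-C1 at 1.58 Å (bond order 0.89), N4-C5 at 1.58 Å (0.91). At 97% of that stretch the path is not yet at its end: the energy there lies 9.1 kcal/mol above the minimum at the product end of the path. The calculation gives a reaction energy that comes to -23.0 kcal/mol in electronic energy between the minima at the two ends of the path at B3LYP-D3(BJ)/def2-SVP in the gas phase.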